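How far does the barrier of this ring closure on a pyrrole move between two kinds of calculation, and what should I allow for on a next step of its class?

Start with the drawing, `C[c:8]1[c:9](O)[c:5](C)[nH][c:2]1O>>C[C:8]1=[C:9](O)[C:5]2(C)N[C:2]12O`: C2 carries a hydroxyl group and C5 a methyl group; next to them, C8 carries a methyl group and C9 a hydroxyl group, and the nitrogen between C2 and C5 carries a hydrogen. In this step a carbon-carbon bond forms, an aromatic carbon-carbon bond becomes a double bond, two aromatic carbon-carbon bonds become single bonds and two aromatic carbon-nitrogen bonds become single bonds; the steps of its class, steps that start from one molecule, taken from two public data sets and computed anew, all share this pattern of bonds between the same elements. In the steps of one class the same bonds change and the same ones share an atom; the members have at most 9 non-hydrogen atoms.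

The reactant is a pyrrole, a single five-membered ring with a substituent on each of its four carbons. C2 and C5 are the two carbons bonded to the nitrogen, and the step joins them: C2-C5 forms. C2-C8 drops to a single bond, C9-C5 drops to a single bond, and C9-C8 rises to a double bond. The product holds two rings fused along the new bond, a three-membered ring containing the nitrogen and a four-membered ring of carbons only. The double bond lies in the four-membered ring. C2 now bears the hydroxyl group, the nitrogen, C5 and C8, all by single bonds, and C5 bears the methyl group, the nitrogen, C2 and C9.

The geometries come from B3LYP-D3(BJ)/def2-SVP; the barriers, electronic energies in the gas phase, count from the minimum at the reactant end of the path. 85.1 kcal/mol at B3LYP-D3(BJ)/def2-SVP, 81.9 kcal/mol at ωB97M-V/def2-TZVP: this step's barrier moves by -3.2 kcal/mol between the two. Its class, 60 steps computed alike, has a median of -2.7 kcal/mol for that change, with eight of ten from -3.5 kcal/mol to -1.8 kcal/mol: this step lies inside that span. For a next step of this class computed alike, add the class's median to its barrier at B3LYP-D3(BJ)/def2-SVP and allow 0.9 kcal/mol either way for the barrier at ωB97M-V/def2-TZVP: of the steps counted, eight of ten or more bear that out. Taken as it is, this step's barrier at B3LYP-D3(BJ)/def2-SVP misses the one at ωB97M-V/def2-TZVP by 3.2 kcal/mol; the class's median added gives a sum of 82.4 kcal/mol, 0.5 kcal/mol away: within the allowance. This step belongs to the 60 steps counted.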